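Notes to self on `Cl[c:9]1o[cH:5][cH:3][cH:8]1.CC/[CH:4]=[CH:2]/C=O>>CC[C@@H:4]1[C@@:9]2(Cl)O[C@H:5]([CH:3]=[CH:8]2)[C@H:2]1C=O`. Start with what sits where. In `Cl[c:9]1o[cH:5][cH:3][cH:8]1` the chlorine is on C9, next to the ring oxygen; C5, on the other side of that oxygen, carries only hydrogen, as do C3 and C8. In `CC/[CH:4]=[CH:2]/C=O` the ethyl group is on C4 and the aldehyde group on C2. C9-C4 forms and C5-C2 forms. C9-C8 drops to a single bond, C3-C5 drops to a single bond, C4-C2 drops to a single bond, and C8-C3 rises to a double bond. The ring oxygen ends up as a one-atom bridge in `CC[C@H]1[C@H](C=O)[C@H]2C=C[C@]1(Cl)O2`. At the transition state the reacting atoms form a ring of six atoms, exo, with the enal s-cis.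

Before any number, the blind estimate. The forecaster reasoned that the oxygen-containing ring would be a reluctant partner because it would give up its cyclic stabilisation on the way to the adduct. It expected the aldehyde group to help by pulling electron density out of the double bond. The forecaster thought that the chlorine would make its carbon somewhat more nucleophilic (probably a mistake, as chlorine pulls electron density from the carbon that bears it), and it expected the contact between ethyl group and chlorine to add to the cost. With no catalyst on the carbonyl, no further help was expected. For the reaction energy the forecaster argued that trading two pi bonds for two sigma bonds should release energy, and that the lost ring stabilisation should take some of it back.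

Convention for these notes: what follows is electronic energy at ωB97M-V/def2-TZVP on geometries from B3LYP-D3(BJ)/def2-SVP in the gas phase wherever nothing else is named, with each barrier counted from the separated molecules. In that convention the saddle point stands for a barrier of 20.6 kcal/mol in electronic energy above the separated molecules at ωB97M-V/def2-TZVP//B3LYP-D3(BJ)/def2-SVP in the gas phase. The blind forecast of 23.0 kcal/mol for the barrier in electronic energy above the separated molecules at ωB97M-V/def2-TZVP//B3LYP-D3(BJ)/def2-SVP in the gas phase lies 2.4 kcal/mol over the calculated value. The product side comes with a -14.5 kcal/mol reaction energy in electronic energy between the separate, relaxed molecules of the two sides at ωB97M-V/def2-TZVP//B3LYP-D3(BJ)/def2-SVP in the gas phase. On that quantity, the blind forecast of -11.0 kcal/mol for the reaction energy in electronic energy between the separate, relaxed molecules of the two sides at ωB97M-V/def2-TZVP//B3LYP-D3(BJ)/def2-SVP in the gas phase lies 3.5 kcal/mol over the calculated value.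

Now the zero of the count. The two partners also form a complex, and starting there the same saddle point means a barrier of 23.6 kcal/mol in electronic energy above the complex of the two partners at ωB97M-V/def2-TZVP//B3LYP-D3(BJ)/def2-SVP in the gas phase. At the geometry's own level, counted from the complex of the two partners the barrier in electronic energy at B3LYP-D3(BJ)/def2-SVP in the gas phase is 6.1 kcal/mol higher than counted from the separated molecules. Keep basis-set superposition in mind: with a double-zeta basis, partners that sit close use each other's basis functions, so the complex and the saddle point both come out a few kcal/mol too low relative to the separated molecules.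

Next, other levels on the same structures: on the geometries optimised at B3LYP-D3(BJ)/def2-SVP, the saddle point's and those of the minima on both sides, the barrier in electronic energy above the separated molecules in the gas phase comes to 16.6 kcal/mol at B3LYP-D3(BJ)/def2-SVP, 17.2 kcal/mol at M06-2X/6-31G(d), 13.4 kcal/mol at PBE0-D3(BJ)/def2-SVP, 21.0 kcal/mol at ωB97X-D/6-311+G(d,p) and 20.6 kcal/mol at ωB97M-V/def2-TZVP. Against the geometry's own level, in electronic energy in the gas phase, the change from B3LYP-D3(BJ)/def2-SVP to PBE0-D3(BJ)/def2-SVP//B3LYP-D3(BJ)/def2-SVP lowers the barrier, counted from the separated molecules, by 3.2 kcal/mol. Then, in electronic energy in the gas phase, the change from B3LYP-D3(BJ)/def2-SVP to ωB97X-D/6-311+G(d,p)//B3LYP-D3(BJ)/def2-SVP raises the barrier, counted from the separated molecules, by 4.4 kcal/mol. And in electronic energy in the gas phase, the change from B3LYP-D3(BJ)/def2-SVP to M06-2X/6-31G(d)//B3LYP-D3(BJ)/def2-SVP moves the barrier, counted from the separated molecules, by 0.5 kcal/mol, which counts as about the same.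

Solvent models last. For acetonitrile, going from the gas phase to the SMD (solvation model based on density) continuum model of acetonitrile at B3LYP-D3(BJ)/def2-SVP, in electronic energy, moves the barrier, counted from the separated molecules, by 0.4 kcal/mol, which counts as about the same. For toluene, going from the gas phase to the SMD (solvation model based on density) continuum model of toluene at B3LYP-D3(BJ)/def2-SVP, in electronic energy, moves the barrier, counted from the separated molecules, by 0.5 kcal/mol, which counts as about the same.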